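`CC[C@@H:8]([CH2:2]CC#N)[N+:1](C)(C)[O-:7]`

Both reactants share one reacting core. An oxide oxygen, O7, sits on a positively charged nitrogen, N1, which also carries two methyl groups and is bound to C8. C8 bears an ethyl group and is bound to C2, which holds H2. The two members differ only in the other group on C2. In the cyanomethyl member, drawn as `CC[C@@H:8]([CH2:2]CC#N)[N+:1](C)(C)[O-:7]>>CC/[CH:8]=[CH:2]/CC#N.C[N:1](C)[OH:7]`, C2 carries a methylene that ends in a cyano group. In the trifluoromethyl member, drawn as `CC[C@H:8]([CH2:2]C(F)(F)F)[N+:1](C)(C)[O-:7]>>CC/[CH:8]=[CH:2]/C(F)(F)F.C[N:1](C)[OH:7]`, C2 carries the trifluoromethyl group directly. The varied group therefore stands on an atom that gives up a bond in the step, and next to C8. As drawn, H2-O7 forms, H2-C2 and C8-N1 break, and C2-C8 rises to a double bond. The products are an alkene with the varied group on C2 and a hydroxylamine in which O7 holds the former H2.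

The forecaster reasoned that C2 would carry negative charge as H2 left it. It reasoned that anything acidifying H2 or stabilising that charge would lower the barrier. The forecaster thought the three fluorines would act strongly on H2 from their carbon bonded directly to C2. It expected the intervening methylene to attenuate the pull of the cyano group, and that methylene should also insulate it from the forming double bond. The forecaster pictured the cyanomethyl group as much like an ordinary alkyl substituent on C2. It expected the trifluoromethyl member to have the lower barrier and put a figure on the gap.

Now the barriers. Unless something else is named, barriers are counted from the reactant at its lowest located minimum and given in electronic energy, in the gas phase, at ωB97M-V/def2-TZVP//B3LYP-D3(BJ)/def2-SVP. The blind forecast that the trifluoromethyl member would have the lower barrier holds: the barrier in electronic energy above the reactant at its lowest located minimum at ωB97M-V/def2-TZVP//B3LYP-D3(BJ)/def2-SVP in the gas phase for the cyanomethyl member, 27.2 kcal/mol, is higher than that for the trifluoromethyl member, 20.7 kcal/mol. On the size of the difference, the blind forecast of 3.0 kcal/mol for the gap by which the trifluoromethyl member would lie below the other, both barriers taken in electronic energy above the reactant at its lowest located minimum at ωB97M-V/def2-TZVP//B3LYP-D3(BJ)/def2-SVP in the gas phase, came out 3.5 kcal/mol too small. Set member against member, the barrier in electronic energy above the reactant at its lowest located minimum at ωB97M-V/def2-TZVP//B3LYP-D3(BJ)/def2-SVP in the gas phase of the cyanomethyl member lies 6.5 kcal/mol above that of the trifluoromethyl member.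

The next question concerns the transition states themselves. By bond order is meant the Wiberg bond order in the IAO basis, at B3LYP-D3(BJ)/def2-SVP. For the place on the path, the transition state is central in both members. The varied group sits on C2, and the bonds to ask about next are those of H2, with C8-N1 beside them. The optimised structure of the one member has 1.25 Å for H2-O7 and 1.35 Å for H2-C2 and 2.10 Å for C8-N1 at the transition state of the cyanomethyl member. Its partner has 1.23 Å for H2-O7 and 1.37 Å for H2-C2 and 2.02 Å for C8-N1 at the transition state of the trifluoromethyl member. Across the pair, the two members are about the same in the H2-O7 distance, the H2-C2 distance, the mean share of their change in bond order that the three forming and breaking bonds have made and the synchronicity, all at the transition state. Bond against bond inside each member, H2-O7, H2-C2 and C8-N1 are about equally far along at the transition state of the cyanomethyl member, and H2-C2 and H2-O7 are about equally far along at the transition state of the trifluoromethyl member.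

That leaves C8-N1, the bond on the neighbouring atom. C8-N1 at the transition state of the trifluoromethyl member, 2.02 Å, is shorter than that bond at the transition state of the cyanomethyl member, 2.10 Å.

The step ends at the separated alkene and hydroxylamine, and there the reaction energy in electronic energy between the separate, relaxed molecules of the two sides at ωB97M-V/def2-TZVP//B3LYP-D3(BJ)/def2-SVP in the gas phase for the cyanomethyl member, 7.7 kcal/mol, is higher than that for the trifluoromethyl member, 6.5 kcal/mol. Two further barriers complete the energies: the barrier in electronic energy above the reactant at its lowest located minimum at B3LYP-D3(BJ)/def2-SVP in the gas phase for the cyanomethyl member, 17.7 kcal/mol, is higher than that for the trifluoromethyl member, 12.8 kcal/mol.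

How does the barrier go with the C8-N1 distance at the transition state?

In this pair the lower barrier in electronic energy above the reactant at its lowest located minimum at ωB97M-V/def2-TZVP//B3LYP-D3(BJ)/def2-SVP in the gas phase goes with the shorter C8-N1 distance at the transition state.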